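What can be read off the drawing before any number is asked for? The reactant `[H]/[N:7]=[CH:8]\[CH:4]=[C:6]=N` is an open chain. N7 carries one hydrogen and is doubly bonded to C8, which bears a hydrogen and is joined to C4. C4 also bears a hydrogen and is doubly bonded to C6, and C6 holds a second double bond to a terminal nitrogen. In the product `[H]/N=[C:6]1/[NH:7][CH:8]=[CH:4]1` N7 is joined to C6, so a ring of four atoms closes: C6, N7, C8 and C4. N7-C6 forms. C8-N7 drops to a single bond, C8-C4 rises to a double bond, and C4-C6 drops to a single bond. The hydrogen on N7 stays where it is, and the terminal nitrogen ends outside the ring, doubly bonded to C6.

What would one expect from these structures alone? The forecaster reasoned that the electrons of N7 and of the imine unit should feed into C6, with the outer nitrogen expected to take up the displaced density. It reasoned that this should make a single event with no intermediate. The cost was expected to come from geometry, since N7 would have to reach C6 across a small ring. The forecaster thought that the closed ring should gain nothing in energy over the chain, so it expected a transition state resembling the product.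

Two conventions have to be fixed before anything can be checked. On energies, unless something else is named, an energy here is an electronic energy at B3LYP-D3(BJ)/def2-SVP in the gas phase, and a barrier is counted from the minimum at the reactant end of the path. On bonding, bond orders are Wiberg bond orders in the IAO basis.

How high is the top of the path, and how does the new bond stand there? The calculation gives that 39% into the stretch of the path in which the bonds change, the electronic energy at B3LYP-D3(BJ)/def2-SVP in the gas phase stands at 43.9 kcal/mol above the minimum at the reactant end of the path; N7-C6 is 2.06 Å long (bond order 0.48). This is the summit: the transition state lies at 39% of the stretch of the path in which the bonds change. On the position, the blind forecast that the transition state would be late does not hold: judged by how far the bond changes have come, the transition state is central.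

Does the height depend on the method chosen? The path's own value is a barrier of 43.9 kcal/mol in electronic energy above the minimum at the reactant end of the path at B3LYP-D3(BJ)/def2-SVP in the gas phase. A second method on the same geometry gives a barrier of 43.8 kcal/mol in electronic energy above the minimum at the reactant end of the path at ωB97M-V/def2-TZVP//B3LYP-D3(BJ)/def2-SVP in the gas phase. On the height, the blind forecast of 28.0 kcal/mol for the barrier in electronic energy above the minimum at the reactant end of the path at B3LYP-D3(BJ)/def2-SVP in the gas phase came out 15.9 kcal/mol too low.

What remains to be looked at is the ring once the bond changes are at their end, with N7-C6 as the distance to watch. There the calculation gives that 99% into the stretch of the path in which the bonds change, the electronic energy at B3LYP-D3(BJ)/def2-SVP in the gas phase stands at 13.4 kcal/mol above the minimum at the reactant end of the path; N7-C6 is 1.54 Å long (bond order 0.92).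

Is there any halt between these two points? On the shape of the path, the blind forecast that the path would run in one stage holds: the path has a single stage.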